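`CC(C)[C:9]#[N+:3][O-:5].C[C:8]([N+](=O)[O-])=[CH2:1]`

The reacting atoms C1, C9, N3, O5 and C8 close a ring of five atoms at the transition state. Three of them come from `CC(C)[C:9]#[N+:3][O-:5]`, in which C9 carries an isopropyl group and is drawn with a triple bond to N3, while N3 holds a formal positive charge and O5 a formal negative one. The other two come from `C[C:8]([N+](=O)[O-])=[CH2:1]`, an alkene whose methylene end is C1 and whose inner carbon C8 bears both a methyl group and a nitro group. The product `CC(C)[C:9]1=[N:3][O:5][C@:8](C)([N+](=O)[O-])[CH2:1]1` is a five-membered heterocycle.

Comparison of the drawn structures gives the bookkeeping. C9-C1 forms, and O5-C8 forms. C9-N3 drops to a double bond, and C1-C8 drops to a single bond. The carbon chain of the alkene thus becomes part of the ring, and C8 ends as a stereocentre with four different neighbours: O5, C1, the methyl group and the nitro group.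

Three things remain open. How high is the barrier? Where on the path does the transition state lie? Do the two new bonds close in step, or does one of them run ahead of the other?

Two conventions are needed for what follows. On the energies, what follows is electronic energy at B3LYP-D3(BJ)/def2-SVP in the gas phase wherever nothing else is named, with each barrier counted from the complex of the two partners. On the bonds, by bond order is meant the Wiberg bond order in the IAO basis.

The path is followed from the reactant end, and the things to look at are the two gaps that have to close, one between the two carbon atoms and one between oxygen and carbon. In the calculation, 1% into the stretch of the path in which the bonds change, the electronic energy at B3LYP-D3(BJ)/def2-SVP in the gas phase stands at 9.7 kcal/mol above the complex of the two partners; C9-C1 is 2.56 Å long (bond order 0.06), O5-C8 is 2.66 Å long (0.04).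

The next matter is the top of the profile. Along the computed path, the transition state lies at 33% of the stretch of the path in which the bonds change. The climb to that point comes out as a 15.6 kcal/mol barrier in electronic energy above the complex of the two partners at B3LYP-D3(BJ)/def2-SVP in the gas phase. A single-point energy on the same geometries gives a 17.6 kcal/mol barrier in electronic energy above the complex of the two partners at ωB97M-V/def2-TZVP//B3LYP-D3(BJ)/def2-SVP in the gas phase.

The question of sequence is taken up with a marker for each new bond, namely the place on the path at which its change is halfway done. For the carbon-carbon bond, C9-C1 reaches half of its change at 42% of the stretch of the path in which the bonds change. For the oxygen-carbon bond, O5-C8 reaches half of its change at 63% of that stretch. As for the sequence, along the path O5-C8 lags behind C9-C1. Whether an intermediate interrupts the course is also settled by the profile: the path runs in one stage.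

What remains is the product end, where the ring is closed and both contacts can be read as bonds of the heterocycle. At this end, 100% into the stretch of the path in which the bonds change, the electronic energy at B3LYP-D3(BJ)/def2-SVP in the gas phase stands at 29.4 kcal/mol below the complex of the two partners; C9-C1 is 1.53 Å long (bond order 0.98), O5-C8 is 1.54 Å long (0.87).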